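`CC(=O)[N-:1][N+:6](C)=[CH2:7].C/[CH:8]=[CH:3]/C=O`

The dipole `[CH2:7]=[N+:6](C)[N-:1]C(C)=O` is the same in both cases. It carries an acetyl group on N1 and a methyl group on N6, and its carbon end, C7, is a bare methylene. The alkene partner has a methyl group on C8. On C3 it has the one group that varies: a formyl group in `C/[CH:8]=[CH:3]/C=O` and a nitro group in `C/[CH:8]=[CH:3]/[N+](=O)[O-]`. In both members C7-C3 and N1-C8 form, while C7-N6 and C3-C8 each drop to a single bond. The varied group stands directly on a reacting atom: C3 is the carbon that gains the bond to C7.

What should such an exchange do? From the structures alone, the forecaster reasoned that a nucleophilic dipole was meeting an electron-poor alkene. It reasoned that the barrier would depend mainly on how well the group on C3 drained electron density from the alkene. The forecaster judged a nitro group to be a far stronger acceptor than a formyl group, both inductively and through conjugation. It expected the nitro group to lower the empty orbital of the alkene much further. That electronic effect was expected to outweigh everything else in the comparison. The forecaster concluded that the nitro member would have the lower barrier, and that the gap between the two members would be clear.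

What follows is electronic energy at ωB97M-V/def2-TZVP on geometries from B3LYP-D3(BJ)/def2-SVP in the gas phase wherever nothing else is named, with each barrier counted from the separated molecules. The members are compared by their exo transition states, and the endo ones are left out. On the direction of the effect, the blind forecast that the nitro member would have the lower barrier holds: the barrier in electronic energy above the separated molecules at ωB97M-V/def2-TZVP//B3LYP-D3(BJ)/def2-SVP in the gas phase for the nitro member, 7.0 kcal/mol, is lower than that for the formyl member, 9.5 kcal/mol. The blind forecast of 4.0 kcal/mol for the gap by which the nitro member would lie below the other, both barriers taken in electronic energy above the separated molecules at ωB97M-V/def2-TZVP//B3LYP-D3(BJ)/def2-SVP in the gas phase, came out 1.5 kcal/mol too large, which counts as a hit. With the group on C3 exchanged, the barrier in electronic energy above the separated molecules at ωB97M-V/def2-TZVP//B3LYP-D3(BJ)/def2-SVP in the gas phase of the nitro member lies 2.5 kcal/mol below that of the formyl member.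

The transition states come next, beginning at the atom that carries the change. By bond order is meant the Wiberg bond order in the IAO basis, by charge the IAO charge, at B3LYP-D3(BJ)/def2-SVP. At C3, the charge on C3 at the transition state of the formyl member, -0.25 e, is more negative than that at the transition state of the nitro member, -0.19 e. Turning from C3 to the other reacting atoms and to the bonds, the two members are about the same in the mean share of their change in bond order that the two forming bonds have made, the charge on C7, the charge on N1 and the charge on C8, all at the transition state. How evenly do C7-C3 and N1-C8 change between them? The synchronicity at the transition state of the nitro member, 0.80, is smaller than that at the transition state of the formyl member, 0.89. Where along the path do the two saddle points stand? The transition state is early in both members.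

The step ends in `CC(=O)N1[C@@H](C)[C@H](C=O)CN1C` for the formyl member and in `CC(=O)N1[C@H](C)[C@@H]([N+](=O)[O-])CN1C` for the nitro member. For these two ends, the reaction energy in electronic energy between the separate, relaxed molecules of the two sides at ωB97M-V/def2-TZVP//B3LYP-D3(BJ)/def2-SVP in the gas phase for the nitro member, -48.9 kcal/mol, is lower than that for the formyl member, -45.9 kcal/mol. The same two barriers can also be read on the method that supplied the geometries. The barrier in electronic energy above the separated molecules at B3LYP-D3(BJ)/def2-SVP in the gas phase for the nitro member, 1.4 kcal/mol, is lower than that for the formyl member, 4.4 kcal/mol.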